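Five atoms take part in this change, and the groups on them can be read from the drawing: `C[S:4][O:5][C@H:8](c1c(F)c(F)c(F)c(F)c1F)[C:7]#[CH:6]>>C[S@@:4]([CH:6]=[C:7]=[CH:8]c1c(F)c(F)c(F)c(F)c1F)=[O:5]`. The step drawn here, read from left to right, is a [2,3]-sigmatropic rearrangement of a propargylic sulfenate to an allenyl sulfoxide.

In the reactant, `[CH:6]#[C:7][C@H:8]([O:5][S:4]C)c1c(F)c(F)c(F)c(F)c1F`, sulfur S4 carries a methyl group and a single bond to O5. O5 is bonded in turn to C8, a carbon that bears one hydrogen and a pentafluorophenyl ring. The ring carbon attached to C8 holds no fluorine, and each of the other five ring carbons holds one. C8 is a stereocentre as drawn, with hydrogen, O5, the ring and C7 as its four substituents. C7 is the inner carbon of a terminal alkyne, joined by a triple bond to C6, which holds the terminal hydrogen. The atoms S4, O5, C8, C7 and C6 make an open chain in the reactant, with S4 and C6 as its two ends and no bond between them.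

The new bond C6-S4 forms, joining those two ends. C8-O5 breaks. C7-C8 rises to a double bond, C6-C7 drops to a double bond, and O5-S4 rises to a double bond. At the saddle point the reacting atoms S4, O5, C8, C7 and C6 form a ring of five atoms.

The product, `C[S@:4](=[O:5])[CH:6]=[C:7]=[CH:8]c1c(F)c(F)c(F)c(F)c1F`, has an allene chain of C6, C7 and C8. C6 now bears its hydrogen and sulfur, and C8 bears its hydrogen and the pentafluorophenyl ring. S4 now bears the methyl group, C6 and doubly bonded O5, and it is the stereocentre drawn in the product.

Both barriers are electronic energies in the gas phase, counted from the reactant at its lowest located minimum, on geometries from B3LYP-D3(BJ)/def2-SVP. This step's barrier is 15.7 kcal/mol at B3LYP-D3(BJ)/def2-SVP and 11.8 kcal/mol at B3LYP-D3(BJ)/def2-TZVP: it moves by -3.9 kcal/mol. Its class, 65 steps computed alike, has a median of -5.2 kcal/mol for that change, with eight of ten from -6.0 kcal/mol to -4.3 kcal/mol: this step lies over the upper end of that span. The barrier at B3LYP-D3(BJ)/def2-SVP with the class's median added came within 0.9 kcal/mol of the barrier at B3LYP-D3(BJ)/def2-TZVP in eight of ten or more of these steps: allow for as much on a next step of the class. This step's own sum, 10.5 kcal/mol, misses its barrier at B3LYP-D3(BJ)/def2-TZVP by 1.3 kcal/mol: more than the allowance; with nothing added the two barriers lie 3.9 kcal/mol apart; this step is one of the 65 steps counted.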